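The groups on and next to the reacting atoms can be read from the drawing: `C[C:1](C#N)=[N+:7]=[N-:6].FC(F)(F)[N:8]=[CH2:2]>>C[C@:1]1(C#N)[N:7]=[N:6][N:8](C(F)(F)F)[CH2:2]1`. As drawn, from left to right, this step is a 1,3-dipolar cycloaddition of a diazo compound to an imine.

In the diazo compound `C[C:1](C#N)=[N+:7]=[N-:6]`, C1 carries a methyl group and a cyano group and holds no hydrogen. C1 is doubly bonded to N7, which bears a formal positive charge, and N7 is doubly bonded to the terminal atom N6, which bears a formal negative charge. These three atoms form an open chain. In the imine `FC(F)(F)[N:8]=[CH2:2]`, C2 is a methylene end with two hydrogens, doubly bonded to N8, and N8 carries a trifluoromethyl group as its one substituent. The methyl and cyano groups therefore stand directly on the carbon end of the diazo chain, and the trifluoromethyl group stands directly on the nitrogen end of the imine.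

Two bonds form. C1-C2 joins the substituted carbon of the diazo compound to the methylene end of the imine, and N6-N8 joins the terminal nitrogen of the chain to the imine nitrogen. C1-N7 drops to a single bond, and C2-N8 drops to a single bond. N7-N6 is drawn as a double bond on both sides of the arrow. No atom leaves either molecule in this step.

The product `C[C@:1]1(C#N)[N:7]=[N:6][N:8](C(F)(F)F)[CH2:2]1` holds a new five-membered ring of C1, N7, N6, N8 and C2, and it carries no formal charges. C1 now bears the methyl group, the cyano group, N7 and C2, and N8 bears the trifluoromethyl group, N6 and C2.

On geometries from B3LYP-D3(BJ)/def2-SVP throughout: electronic energies in the gas phase, with barriers from the separated molecules. 13.7 kcal/mol at M06-2X/def2-TZVP, 11.8 kcal/mol at ωB97M-V/def2-TZVP: this step's barrier moves by -1.9 kcal/mol between the two. That move has a median of -1.8 kcal/mol in its class (54 steps computed alike) and runs from -2.4 kcal/mol to -0.9 kcal/mol in eight of ten: this step lies inside that span. A next step of this class computed alike: its barrier at M06-2X/def2-TZVP plus the class's median, give or take 0.9 kcal/mol, is what to expect at ωB97M-V/def2-TZVP: it held in eight of ten or more of these steps. On this step itself 13.7 kcal/mol with the median added gives 11.9 kcal/mol, 0.1 kcal/mol from the 11.8 kcal/mol at ωB97M-V/def2-TZVP: within that allowance; without the median added the miss is 1.9 kcal/mol; this step is one of the 54 steps counted.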